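Bonds to account for in `COC[C:3](c1ccoc1)=[O+:9][BH3-:1]>>COC[C@H:3](c1ccoc1)[O:9][BH2:1]`: H1-C3 forms and B1-H1 breaks. As drawn, from left to right, this step is a hydride shift from boron to carbon in the Lewis adduct of a borane and a carbonyl compound. Reading the drawing for later: C3 carries a methoxymethyl arm and a five-membered ring with one oxygen in it, and it is double-bonded to O9. O9 has the formal plus charge, B1 the formal minus charge. On the product side C3 bears the former H1 and has four different groups, C3-O9 drops to a single bond, and both formal charges are gone. B1 stays on O9 and keeps its other two hydrogens.

Open points to check: how high is the saddle point of this hydrogen transfer above the adduct, what is the reaction energy, and how far do those two numbers differ from one level of theory to another?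

Setup: the saddle point and the minima on both sides were optimised at B3LYP-D3(BJ)/def2-SVP in the gas phase, and that is the geometry's own level. Every other level in these notes is a single point on those structures. Convention for all of it: unless something else is named, an energy here is an electronic energy at B3LYP-D3(BJ)/def2-SVP in the gas phase, and a barrier is counted from the reactant at its lowest located minimum.

For the hydrogen transfer itself the calculation gives a barrier in electronic energy above the reactant at its lowest located minimum at B3LYP-D3(BJ)/def2-SVP in the gas phase that comes to 17.4 kcal/mol. The whole step comes with a -27.7 kcal/mol reaction energy in electronic energy between the separate, relaxed molecules of the two sides at B3LYP-D3(BJ)/def2-SVP in the gas phase.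

Now the single points, one level at a time, beginning with the level that shares its basis set with the geometry's own level. There the saddle point stands at a barrier in electronic energy above the reactant at its lowest located minimum at B3LYP/def2-SVP//B3LYP-D3(BJ)/def2-SVP in the gas phase that comes to 19.4 kcal/mol. The step carries a -28.0 kcal/mol reaction energy in electronic energy between the separate, relaxed molecules of the two sides at B3LYP/def2-SVP//B3LYP-D3(BJ)/def2-SVP in the gas phase. In electronic energy in the gas phase, the change from B3LYP-D3(BJ)/def2-SVP to B3LYP/def2-SVP//B3LYP-D3(BJ)/def2-SVP raises the barrier, counted from the reactant at its lowest located minimum, by 2.0 kcal/mol.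

Same functional name, other basis set comes next. On those same geometries this brings a barrier in electronic energy above the reactant at its lowest located minimum at B3LYP/6-31G(d)//B3LYP-D3(BJ)/def2-SVP in the gas phase that comes to 18.4 kcal/mol. For the step, note a -27.4 kcal/mol reaction energy in electronic energy between the separate, relaxed molecules of the two sides at B3LYP/6-31G(d)//B3LYP-D3(BJ)/def2-SVP in the gas phase. In electronic energy in the gas phase, the change from B3LYP-D3(BJ)/def2-SVP to B3LYP/6-31G(d)//B3LYP-D3(BJ)/def2-SVP moves the barrier, counted from the reactant at its lowest located minimum, by 1.0 kcal/mol, which counts as about the same.

Next, a different functional and a different basis set at once. The saddle point now comes out with a barrier in electronic energy above the reactant at its lowest located minimum at M06-2X/def2-TZVP//B3LYP-D3(BJ)/def2-SVP in the gas phase that comes to 15.0 kcal/mol. The two sides of the step are separated by a -32.5 kcal/mol reaction energy in electronic energy between the separate, relaxed molecules of the two sides at M06-2X/def2-TZVP//B3LYP-D3(BJ)/def2-SVP in the gas phase. In electronic energy in the gas phase, the change from B3LYP-D3(BJ)/def2-SVP to M06-2X/def2-TZVP//B3LYP-D3(BJ)/def2-SVP lowers the barrier, counted from the reactant at its lowest located minimum, by 2.4 kcal/mol.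

Last come two levels with one functional name and two basis sets. The calculation has a barrier in electronic energy above the reactant at its lowest located minimum at ωB97X-D/6-311+G(d,p)//B3LYP-D3(BJ)/def2-SVP in the gas phase that comes to 15.4 kcal/mol. For the step I write down a -30.4 kcal/mol reaction energy in electronic energy between the separate, relaxed molecules of the two sides at ωB97X-D/6-311+G(d,p)//B3LYP-D3(BJ)/def2-SVP in the gas phase. In electronic energy in the gas phase, the change from B3LYP-D3(BJ)/def2-SVP to ωB97X-D/6-311+G(d,p)//B3LYP-D3(BJ)/def2-SVP lowers the barrier, counted from the reactant at its lowest located minimum, by 2.0 kcal/mol.

On to the remaining basis set, which brings a barrier in electronic energy above the reactant at its lowest located minimum at ωB97X-D/def2-TZVP//B3LYP-D3(BJ)/def2-SVP in the gas phase that comes to 15.7 kcal/mol. Its entry for the step is a -29.8 kcal/mol reaction energy in electronic energy between the separate, relaxed molecules of the two sides at ωB97X-D/def2-TZVP//B3LYP-D3(BJ)/def2-SVP in the gas phase. In electronic energy in the gas phase, the change from B3LYP-D3(BJ)/def2-SVP to ωB97X-D/def2-TZVP//B3LYP-D3(BJ)/def2-SVP lowers the barrier, counted from the reactant at its lowest located minimum, by 1.7 kcal/mol.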